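In `CC[C:6]#[N+:8][CH2-:5].C[C:3]#[C:2]c1cccc(C#N)c1>>CC[C:6]1=[N:8][CH2:5][C:2](c2cccc(C#N)c2)=[C:3]1C`, an ethyl group sits on C6 next to N8, and the other neighbour of N8 is the negatively charged methylene end C5. On the partner, a methyl group sits on C3 and C2 carries the aryl ring, with a cyano group in the meta position. Two bonds form, C6-C3 and C5-C2, and the product holds a five-membered ring. The alkyne bond C3-C2 and the C6-N8 bond are each drawn triple on the left and double on the right. As drawn, from left to right, this step is a 1,3-dipolar cycloaddition of a nitrile ylide to an alkyne.

The forecaster reasoned that the frontier orbital gap was small, since the dipole was electron-rich and the cyano group left the alkyne modestly electron-poor. It reasoned that such a gap should give a low barrier. The forecaster argued that the largest acceptor coefficient should lie on C3 remote from the ring. The forecaster concluded that joining C5 to C2 should be the less favoured regiochemical channel. The ethyl group on C6 and the methyl group on C3 should also meet in the forming bond and add some cost. The forecaster reasoned that these two points should place the barrier above that of the best regiochemistry. For the energy of the whole step, the forecaster reasoned that trading pi bonds for two new sigma bonds should make the step strongly downhill. Conjugation of the new alkene with the aryl ring should add to that.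

The height of the saddle point comes next. Unless the sentence names something else, read every energy as electronic energy at ωB97M-V/def2-TZVP on geometries from B3LYP-D3(BJ)/def2-SVP in the gas phase and every barrier as measured from the separated molecules. The climb from the two molecules comes to an 8.2 kcal/mol barrier above the separated molecules, in electronic energy at ωB97M-V/def2-TZVP//B3LYP-D3(BJ)/def2-SVP in the gas phase. The blind forecast of 12.0 kcal/mol for the barrier in electronic energy above the separated molecules at ωB97M-V/def2-TZVP//B3LYP-D3(BJ)/def2-SVP in the gas phase turned out 3.8 kcal/mol too high.

A second starting point is the complex of the two partners. From that minimum the calculation has a 14.0 kcal/mol barrier above the complex of the two partners, in electronic energy at ωB97M-V/def2-TZVP//B3LYP-D3(BJ)/def2-SVP in the gas phase. How far apart do the two zeros lie? Counted from the complex of the two partners the barrier in electronic energy at B3LYP-D3(BJ)/def2-SVP in the gas phase is 7.3 kcal/mol higher than counted from the separated molecules. The depth of the complex is no sharp number here: in a double-zeta basis close partners borrow each other's basis functions, and that lowers both the complex and the transition state by a few kcal/mol against the separated molecules.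

The same geometries also serve for other levels. The barrier in electronic energy above the separated molecules in the gas phase, always with the saddle point and the minima on both sides as optimised at B3LYP-D3(BJ)/def2-SVP, comes to 4.9 kcal/mol at B3LYP-D3(BJ)/def2-SVP, 8.2 kcal/mol at ωB97X-D/6-311+G(d,p), 7.3 kcal/mol at ωB97X-D/def2-SVP, 9.2 kcal/mol at ωB97X-D/def2-TZVP and 8.2 kcal/mol at ωB97M-V/def2-TZVP. Level by level, set against B3LYP-D3(BJ)/def2-SVP, ωB97X-D/def2-SVP//B3LYP-D3(BJ)/def2-SVP raises the barrier, counted from the separated molecules, by 2.4 kcal/mol; both barriers are in electronic energy in the gas phase. In the same way, set against B3LYP-D3(BJ)/def2-SVP, ωB97X-D/6-311+G(d,p)//B3LYP-D3(BJ)/def2-SVP raises the barrier, counted from the separated molecules, by 3.3 kcal/mol; both barriers are in electronic energy in the gas phase. Likewise, set against B3LYP-D3(BJ)/def2-SVP, ωB97X-D/def2-TZVP//B3LYP-D3(BJ)/def2-SVP raises the barrier, counted from the separated molecules, by 4.3 kcal/mol; both barriers are in electronic energy in the gas phase.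

The step leads on to the ring `CCC1=NCC(c2cccc(C#N)c2)=C1C`. The path ends with a -89.2 kcal/mol reaction energy between the minima at the two ends of the path, in electronic energy at ωB97M-V/def2-TZVP//B3LYP-D3(BJ)/def2-SVP in the gas phase. The geometry's own level has a -83.6 kcal/mol reaction energy between the minima at the two ends of the path, in electronic energy at B3LYP-D3(BJ)/def2-SVP in the gas phase. The two free sides differ by a -95.0 kcal/mol reaction energy between the separate, relaxed molecules of the two sides, in electronic energy at ωB97M-V/def2-TZVP//B3LYP-D3(BJ)/def2-SVP in the gas phase. The blind forecast of -66.0 kcal/mol for the reaction energy in electronic energy between the separate, relaxed molecules of the two sides at ωB97M-V/def2-TZVP//B3LYP-D3(BJ)/def2-SVP in the gas phase turned out 29.0 kcal/mol too high.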